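Question: which way round does the diazo compound `CN(C)C(=O)C=[N+]=[N-]` add to the alkyne `C#CCCOC`, and how high is the barrier on each of the two paths?

Answer: start with the groups as drawn. In `CN(C)C(=O)[CH:7]=[N+:5]=[N-:8]`, C7 bears one hydrogen and the dimethylamide group; it is bonded to N5, which is bonded to the terminal N8. In the alkyne `COCC[C:2]#[CH:9]`, C2 carries the methoxyethyl chain and C9 carries hydrogen alone. N8 has no substituent at all. The ends C7 and N8 must each bond to one alkyne carbon, so a five-membered ring containing N5 and N8 closes, and the alkyne can lie two ways round.

On the substituted carbon at carbon path, drawn as `CN(C)C(=O)[CH:7]=[N+:5]=[N-:8].COCC[C:2]#[CH:9]>>COCC[C:2]1=[CH:9][N:8]=[N:5][C@H:7]1C(=O)N(C)C`, C7-C2 forms and N8-C9 forms. On the substituted carbon at nitrogen path, drawn as `CN(C)C(=O)[CH:7]=[N+:5]=[N-:8].COCC[C:2]#[CH:9]>>COCC[C:2]1=[CH:9][C@@H:7](C(=O)N(C)C)[N:5]=[N:8]1`, C7-C9 forms and N8-C2 forms. On both paths C7-N5 drops to a single bond and C2-C9 drops from a triple to a double bond.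

The forecaster reasoned that C7 would be the nucleophilic end of the diazo unit and would carry the larger share of the occupied frontier orbital. The forecaster thought that the chain on C2 would enlarge the frontier orbital weight on C9. The forecaster judged that the best orbital match would put C7 onto C9 and N8 onto C2. The forecaster argued that the amide on C7 would sit close to the chain on C2 along the substituted carbon at carbon path. The forecaster expected that the substituted carbon at nitrogen path would have the lower barrier.

What follows is electronic energy at ωB97M-V/def2-TZVP on geometries from B3LYP-D3(BJ)/def2-SVP in the gas phase, with each barrier counted from the separated molecules, wherever nothing else is named. On the two barriers, the blind forecast that the substituted carbon at nitrogen path would have the lower barrier does not hold: the barrier in electronic energy above the separated molecules at ωB97M-V/def2-TZVP//B3LYP-D3(BJ)/def2-SVP in the gas phase on the substituted carbon at nitrogen path, 20.8 kcal/mol, and that on the substituted carbon at carbon path, 21.5 kcal/mol, are about the same. Set side by side, the barrier in electronic energy above the separated molecules at ωB97M-V/def2-TZVP//B3LYP-D3(BJ)/def2-SVP in the gas phase of the substituted carbon at carbon path and that of the substituted carbon at nitrogen path lie 0.7 kcal/mol apart, which counts as about the same. The substituted carbon at nitrogen path and the substituted carbon at carbon path lie too close to name a winner.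

Now the transition states themselves. On both paths the reacting atoms form a ring of five atoms, and the shape is s-trans: the carbonyl group on C7 has its oxygen on the side of its bond to C7 away from the double bond C7-N5.

By bond order is meant the Wiberg bond order in the IAO basis, by charge the IAO charge, at B3LYP-D3(BJ)/def2-SVP. As for the place on the path, the transition state is early in both paths. For the forming bonds, the mean share of their change in bond order that the two forming bonds have made at the transition state of the substituted carbon at nitrogen path, 27%, and that at the transition state of the substituted carbon at carbon path, 28%, are about the same. The substituted carbon at carbon path has a synchronicity of 0.94 at the transition state of the substituted carbon at carbon path, and at the transition state of the substituted carbon at carbon path, C7-C2 and N8-C9 are about equally far along. The substituted carbon at nitrogen path has a synchronicity of 0.89 at the transition state of the substituted carbon at nitrogen path.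

What do the atoms carry at these points? In the calculation, the charge on N8 at the transition state of the substituted carbon at nitrogen path, -0.10 e, is more negative than that at the transition state of the substituted carbon at carbon path, -0.07 e. The diazo carbon appears as C7 with a charge of -0.17 e at the transition state of the substituted carbon at nitrogen path and as C7 with a charge of -0.19 e at the transition state of the substituted carbon at carbon path. On the alkyne side, the substituted carbon at nitrogen path has C9 with a charge of -0.23 e at the transition state of the substituted carbon at nitrogen path and C2 with a charge of -0.06 e. The substituted carbon at carbon path has C9 with a charge of -0.26 e at the transition state of the substituted carbon at carbon path and C2 with a charge of -0.04 e.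

For the two ring products, the reaction energy in electronic energy between the separate, relaxed molecules of the two sides at ωB97M-V/def2-TZVP//B3LYP-D3(BJ)/def2-SVP in the gas phase on the substituted carbon at carbon path, -52.3 kcal/mol, is lower than that on the substituted carbon at nitrogen path, -51.0 kcal/mol. Last, at the level of the geometries themselves, the barrier in electronic energy above the separated molecules at B3LYP-D3(BJ)/def2-SVP in the gas phase on the substituted carbon at carbon path, 15.7 kcal/mol, is higher than that on the substituted carbon at nitrogen path, 14.1 kcal/mol.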